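I start with the drawing: `O=[c:8]1[o:9][c:3](-c2cccc(Oc3ccccc3)c2)[n:1][s:2]1>>O=[C:8]=[O:9].c1ccc(Oc2cccc([C:3]#[N+:1][S-:2])c2)cc1`. C3 carries the aryl ring, and that ring has a phenoxy group at its meta position. C8 carries the exocyclic oxygen and stands between O9 and S2. The ring holds five atoms: C8, O9, C3, N1 and S2. S2 has only N1 and C8 as neighbours. Two bonds break: C3-O9 and S2-C8. C8-O9 gains double-bond character, and C3-N1 is drawn as a triple bond on the right. I have the bookkeeping now.

As drawn, from left to right, this step is a loss of carbon dioxide from a 1,3,4-oxathiazol-2-one to a nitrile sulfide.

Next, the height of the climb. The forecaster judged the meta phenoxy group a weak and remote perturbation. The barrier should then lie close to that of the plain aryl compound. The forecaster reasoned that such rings lasted through moderate heating and broke on stronger heating. The forecaster inferred its barrier from that. The end of the step comes next. The forecaster expected carbon dioxide to pay back roughly what the nitrile sulfide would cost. It reasoned that the products would sit above the reactant in electronic energy.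

Now I fix my convention. What follows is electronic energy at ωB97M-V/def2-TZVP on geometries from B3LYP-D3(BJ)/def2-SVP in the gas phase wherever nothing else is named, with each barrier counted from the reactant at its lowest located minimum.

The calculation gives a barrier of 41.1 kcal/mol in electronic energy above the reactant at its lowest located minimum at ωB97M-V/def2-TZVP//B3LYP-D3(BJ)/def2-SVP in the gas phase. The blind forecast of 33.0 kcal/mol for the barrier in electronic energy above the reactant at its lowest located minimum at ωB97M-V/def2-TZVP//B3LYP-D3(BJ)/def2-SVP in the gas phase came out 8.1 kcal/mol too low.

I move through the kinds of energy, one at a time. Zero-point energy comes first, and I note a barrier of 39.0 kcal/mol in electronic energy with zero-point energy above the reactant at its lowest located minimum at ωB97M-V/def2-TZVP//B3LYP-D3(BJ)/def2-SVP in the gas phase. For the enthalpy I write a barrier of 39.6 kcal/mol in enthalpy above the reactant at its lowest located minimum at ωB97M-V/def2-TZVP//B3LYP-D3(BJ)/def2-SVP in the gas phase. Then the free energy: the calculation has a barrier of 37.4 kcal/mol in free energy (harmonic, 1 atm) above the reactant at its lowest located minimum at ωB97M-V/def2-TZVP//B3LYP-D3(BJ)/def2-SVP in the gas phase. The low modes come next, with a barrier of 38.0 kcal/mol in free energy (low modes after Grimme, 1 atm) above the reactant at its lowest located minimum at ωB97M-V/def2-TZVP//B3LYP-D3(BJ)/def2-SVP in the gas phase.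

A standard state fixes the reference to which a free energy refers, and for a dissolved species that reference is a fixed molar concentration. On that footing I take a barrier of 37.4 kcal/mol in free energy (harmonic, 1 M) above the reactant at its lowest located minimum at ωB97M-V/def2-TZVP//B3LYP-D3(BJ)/def2-SVP in the gas phase. With the low modes treated again, I take a barrier of 38.0 kcal/mol in free energy (low modes after Grimme, 1 M) above the reactant at its lowest located minimum at ωB97M-V/def2-TZVP//B3LYP-D3(BJ)/def2-SVP in the gas phase.

Now the zero of the count. The minimum at the reactant end of the path is a starting point of its own. From there I record a barrier of 41.1 kcal/mol in electronic energy above the minimum at the reactant end of the path at ωB97M-V/def2-TZVP//B3LYP-D3(BJ)/def2-SVP in the gas phase.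

Last, where the step leads. The path shows a reaction energy of 7.8 kcal/mol in electronic energy between the minima at the two ends of the path at B3LYP-D3(BJ)/def2-SVP in the gas phase. I record a reaction energy of 16.9 kcal/mol in electronic energy between the minima at the two ends of the path at ωB97M-V/def2-TZVP//B3LYP-D3(BJ)/def2-SVP in the gas phase. The calculation has a reaction energy of 21.7 kcal/mol in electronic energy between the separate, relaxed molecules of the two sides at ωB97M-V/def2-TZVP//B3LYP-D3(BJ)/def2-SVP in the gas phase. The blind forecast of 6.0 kcal/mol for the reaction energy in electronic energy between the separate, relaxed molecules of the two sides at ωB97M-V/def2-TZVP//B3LYP-D3(BJ)/def2-SVP in the gas phase came out 15.7 kcal/mol too low.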